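`N#Cc1cc[c:2](=[O:1])[nH:8]c1.[OH2:5]`

Start with the ring on the left of the reaction. It has six atoms and carries a cyano group. C2 bears O1 as a carbonyl oxygen, and N8, its neighbour in the ring, bears H8. The second molecule is water, with O5 holding H5. Here is the step as drawn: `N#Cc1cc[c:2](=[O:1])[nH:8]c1.[OH2:5]>>N#Cc1cc[c:2]([OH:1])[n:8]c1.[OH2:5]`.

The step drawn here, read from left to right, is a tautomerisation by a 1,3-proton shift over one relay molecule.

What changes? H8-N8 breaks and H8-O5 forms, O5-H5 breaks and O1-H5 forms, and C2-O1 drops to a single bond. So H8 ends on the water oxygen, H5 ends on O1, and N8 carries no hydrogen on the right. How high is the climb to the saddle point? And how does that number depend on the kind of energy you use and on the place where you start counting?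

Let us fix a convention: what follows is electronic energy at ωB97M-V/def2-TZVP on geometries from B3LYP-D3(BJ)/ma-def2-SVP (with p functions on hydrogen) in a conductor-like polarizable continuum model of water wherever nothing else is named, with each barrier counted from the separated molecules; the geometries were optimised in that medium too. On that footing the calculation gives a 10.9 kcal/mol barrier above the separated molecules, in electronic energy at ωB97M-V/def2-TZVP//B3LYP-D3(BJ)/ma-def2-SVP (with p functions on hydrogen) in a conductor-like polarizable continuum model of water.

What happens when you bring in the vibrations? Zero-point energy is the vibrational energy that a molecule keeps even in its lowest vibrational state. The saddle point then has a 9.2 kcal/mol barrier above the separated molecules, in electronic energy with zero-point energy at ωB97M-V/def2-TZVP//B3LYP-D3(BJ)/ma-def2-SVP (with p functions on hydrogen) in a conductor-like polarizable continuum model of water. Enthalpy brings a 7.7 kcal/mol barrier above the separated molecules, in enthalpy at ωB97M-V/def2-TZVP//B3LYP-D3(BJ)/ma-def2-SVP (with p functions on hydrogen) in a conductor-like polarizable continuum model of water. And free energy? The calculation puts a 19.0 kcal/mol barrier above the separated molecules, in free energy (harmonic, 1 atm) at ωB97M-V/def2-TZVP//B3LYP-D3(BJ)/ma-def2-SVP (with p functions on hydrogen) in a conductor-like polarizable continuum model of water on this saddle point. Give the low modes their own treatment and you reach a 19.1 kcal/mol barrier above the separated molecules, in free energy (low modes after Grimme, 1 atm) at ωB97M-V/def2-TZVP//B3LYP-D3(BJ)/ma-def2-SVP (with p functions on hydrogen) in a conductor-like polarizable continuum model of water. Now change the standard state as well. The count ends at a 17.2 kcal/mol barrier above the separated molecules, in free energy (low modes after Grimme, 1 M) at ωB97M-V/def2-TZVP//B3LYP-D3(BJ)/ma-def2-SVP (with p functions on hydrogen) in a conductor-like polarizable continuum model of water.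

From where do you count? Two partners offer you a second zero, the complex that they form. The same saddle point has a 16.3 kcal/mol barrier above the complex of the two partners, in electronic energy at ωB97M-V/def2-TZVP//B3LYP-D3(BJ)/ma-def2-SVP (with p functions on hydrogen) in a conductor-like polarizable continuum model of water. The free-energy counterpart is a 13.7 kcal/mol barrier above the complex of the two partners, in free energy (low modes after Grimme, 1 atm) at ωB97M-V/def2-TZVP//B3LYP-D3(BJ)/ma-def2-SVP (with p functions on hydrogen) in a conductor-like polarizable continuum model of water. How far apart do the two zeros lie? Counted from the complex of the two partners the barrier in electronic energy at B3LYP-D3(BJ)/ma-def2-SVP (with p functions on hydrogen) in a conductor-like polarizable continuum model of water is 5.6 kcal/mol higher than counted from the separated molecules. One caution: in a basis of this size each partner borrows the other's basis functions once the two are close, which lowers the complex and the transition state by a few kcal/mol against the separated molecules (basis-set superposition).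

Where does the step lead? The path has a 3.2 kcal/mol reaction energy between the minima at the two ends of the path, in electronic energy at ωB97M-V/def2-TZVP//B3LYP-D3(BJ)/ma-def2-SVP (with p functions on hydrogen) in a conductor-like polarizable continuum model of water. The geometry level gives a 4.8 kcal/mol reaction energy between the minima at the two ends of the path, in electronic energy at B3LYP-D3(BJ)/ma-def2-SVP (with p functions on hydrogen) in a conductor-like polarizable continuum model of water.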